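`[CH2:5]=[CH:6][CH:2]=[CH2:8].O=C1C=C(F)C(=O)[CH:9]=[CH:3]1`

Notes to self on what "the barrier" means for this cycloaddition. Bonds that change: C5-C3 forms and C8-C9 forms. These two new bonds join the ends of the diene `[CH2:5]=[CH:6][CH:2]=[CH2:8]` to one ring alkene of the fluorinated quinone `O=C1C=C(F)C(=O)[CH:9]=[CH:3]1`. Inside the diene, C5-C6 drops to a single bond and C2-C8 drops to a single bond, while C6-C2 rises to a double bond. In the quinone, C3-C9 drops to a single bond. The product is `O=C1C=C(F)C(=O)[C@H:9]2[CH2:8][CH:2]=[CH:6][CH2:5][C@@H:3]12`, with C3 and C9 now shared between two fused rings. At the saddle point the reacting atoms form a ring of six, and the approach is the exo one.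

Questions to answer: how high is the climb? From which starting point is it counted? How does the number move when the level or the medium changes while the geometries stay as they are?

Convention for these notes: what follows is electronic energy at ωB97M-V/def2-TZVP on geometries from B3LYP-D3(BJ)/def2-SVP in the gas phase wherever nothing else is named, with each barrier counted from the separated molecules.

With that fixed, the headline value for this saddle point is a barrier in electronic energy above the separated molecules at ωB97M-V/def2-TZVP//B3LYP-D3(BJ)/def2-SVP in the gas phase that comes to 15.5 kcal/mol.

Now the starting point of the count. The two partners also form a complex, and that zero leads to a barrier in electronic energy above the complex of the two partners at ωB97M-V/def2-TZVP//B3LYP-D3(BJ)/def2-SVP in the gas phase that comes to 18.3 kcal/mol. For the geometry's own level, counted from the complex of the two partners the barrier in electronic energy at B3LYP-D3(BJ)/def2-SVP in the gas phase is 5.1 kcal/mol higher than counted from the separated molecules. The depth of the complex is no sharp number here: in a double-zeta basis close partners borrow each other's basis functions, and that lowers both the complex and the transition state by a few kcal/mol against the separated molecules.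

Next, the level of theory on fixed geometries. Side by side, the barrier in electronic energy above the separated molecules in the gas phase, always with the saddle point and the minima on both sides as optimised at B3LYP-D3(BJ)/def2-SVP, comes to 9.2 kcal/mol at B3LYP-D3(BJ)/def2-SVP, 12.4 kcal/mol at M06-2X/6-311+G(d,p), 14.4 kcal/mol at M06-2X/def2-TZVP and 15.5 kcal/mol at ωB97M-V/def2-TZVP. As shifts against the geometry's own level, in electronic energy in the gas phase, the change from B3LYP-D3(BJ)/def2-SVP to M06-2X/6-311+G(d,p)//B3LYP-D3(BJ)/def2-SVP raises the barrier, counted from the separated molecules, by 3.1 kcal/mol. Likewise, in electronic energy in the gas phase, the change from B3LYP-D3(BJ)/def2-SVP to M06-2X/def2-TZVP//B3LYP-D3(BJ)/def2-SVP raises the barrier, counted from the separated molecules, by 5.2 kcal/mol.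

Finally the medium, with two continuum models for each of two solvents. For toluene, going from the gas phase to a conductor-like polarizable continuum model of toluene at B3LYP-D3(BJ)/def2-SVP, in electronic energy, moves the barrier, counted from the separated molecules, by 0.4 kcal/mol, which counts as about the same. With the other model, going from the gas phase to the SMD (solvation model based on density) continuum model of toluene at B3LYP-D3(BJ)/def2-SVP, in electronic energy, moves the barrier, counted from the separated molecules, by 0.2 kcal/mol, which counts as about the same. For acetonitrile, going from the gas phase to a conductor-like polarizable continuum model of acetonitrile at B3LYP-D3(BJ)/def2-SVP, in electronic energy, moves the barrier, counted from the separated molecules, by 0.7 kcal/mol, which counts as about the same. In the remaining case, going from the gas phase to the SMD (solvation model based on density) continuum model of acetonitrile at B3LYP-D3(BJ)/def2-SVP, in electronic energy, moves the barrier, counted from the separated molecules, by 0.7 kcal/mol, which counts as about the same.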